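The bonds at stake stand in the drawn reaction, `CO[B:5](OC)[CH2:7][CH:2]=[CH2:1].[CH2:3]=[O:9]>>CO[B:5](OC)[O:9][CH2:3][CH2:1][CH:2]=[CH2:7]`: C1-C3 forms, B5-O9 forms and C7-B5 breaks. Three further bonds change in the same step: C1-C2 drops to a single bond, C2-C7 rises to a double bond and O9-C3 drops to a single bond. The boron partner, `[CH2:1]=[CH:2][CH2:7][B:5](OC)OC`, carries two methoxy groups on B5, and its remaining substituent is a three-carbon chain bound through the methylene carbon C7. The chain runs from C7 through C2 to the terminal methylene C1, with the double bond between C2 and C1. The other partner, `[CH2:3]=[O:9]`, is formaldehyde, a single carbon C3 double-bonded to the oxygen O9. The two new bonds join the partners at two sites: O9 bonds to B5, which stands on one end of the chain, and C3 bonds to C1, the other end. In the product, `[CH2:7]=[CH:2][CH2:1][CH2:3][O:9][B:5](OC)OC`, B5 holds its two methoxy groups and O9, and O9 is joined through C3 and C1 to C2, which carries the double bond to the terminal methylene C7. The chain thus comes out reversed: the carbon that held boron is now the free end of the double bond, and the carbon that was the free end now carries the carbon of formaldehyde. At the saddle point the reacting atoms form a ring of six atoms, B5, O9, C3, C1, C2 and C7, in a chair shape.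

No structure was relaxed in a solvent: each number there rests on single points at the gas-phase geometries and is set against the gas phase; energies are electronic, at B3LYP-D3(BJ)/def2-SVP, the barrier counted from the complex of the two partners; 0.5 kcal/mol or less counts as about the same. The calculation assigns this step a barrier of 6.5 kcal/mol in the gas phase. C1-C3 is the new carbon-carbon bond of `[CH2:7]=[CH:2][CH2:1][CH2:3][O:9][B:5](OC)OC`, and B5-O9 is its new boron-oxygen bond. For acetonitrile, the conductor-like model lowers the barrier by 1.1 kcal/mol; SMD lowers it by 1.2 kcal/mol. Both methoxy groups stay on B5 in every drawn structure. For toluene, the conductor-like model lowers the barrier by 0.6 kcal/mol; SMD lowers it by 0.5 kcal/mol: the second counts as about the same as in the gas phase. C3 enters as the carbon of formaldehyde and ends as the methylene between O9 and C1. Acetonitrile and toluene leave the barrier about where the other does, 0.5 kcal/mol apart, both in the conductor-like model. Charges are IAO charges. The labelled atoms are C1, C2, C7, B5, C3 and O9, that is the three carbons of the chain, the boron, and the carbon and oxygen of formaldehyde; at them C1-C3 and B5-O9 form, C7-B5 breaks, C2-C7 rises to a double bond, and C1-C2 and O9-C3 drop to single bonds. The labelled atoms bear 0.20 e less charge, whatever its sign, at the transition state than at the reactant end of the path. Take 100 steps computed alike whose labelled atoms bear over 0.10 e less charge, signs aside, at the transition state: acetonitrile in the conductor-like model lowers the barrier in 31 of them, leaves it about the same in 36 and raises it in 33; this step is among the 31 with the lower barrier; in SMD acetonitrile lowers this step's barrier.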